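`FC(F)(F)[C:8]([CH:3]=[CH2:2])=[CH2:4].NC(=O)[CH:5]=[CH2:6]`

Two new carbon-carbon bonds have to be made in this reaction, C2-C6 and C4-C5, and none of the bonds as drawn breaks. The bonds already present shift with them: C3-C8 rises to a double bond, C2-C3 drops to a single bond, C8-C4 drops to a single bond and C6-C5 drops to a single bond. The trifluoromethyl member serves as the model: `FC(F)(F)[C:8]([CH:3]=[CH2:2])=[CH2:4].NC(=O)[CH:5]=[CH2:6]>>NC(=O)[C@@H:5]1[CH2:4][C:8](C(F)(F)F)=[CH:3][CH2:2][CH2:6]1`. C2, C3, C8 and C4 are the four carbons of the diene `[CH2:2]=[CH:3][C:8](=[CH2:4])C(F)(F)F`, and C5 and C6 are the two alkene carbons of `[CH2:6]=[CH:5]C(N)=O`, with the amide group on C5. In every member the reacting atoms form a ring of six atoms at the transition state. The product `NC(=O)[C@H:5]1[CH2:6][CH2:2][CH:3]=[C:8](C(F)(F)F)[CH2:4]1` has a six-membered carbon ring with one double bond, C3-C8. Going round that ring from C8, one meets C4, C5, C6, C2 and C3, so the amide group and the varied group stand on ring atoms with one atom between them.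

The partner is the same in all eight members, and what differs sits on C8, an inner carbon of the diene. C8 takes up neither of the new bonds, yet it is bonded directly to C4, which takes up one of them. C2, the other diene atom that does, is reached from C8 through C3. Three members join their group to C8 through carbon: the trifluoromethyl member, the ethyl member `C=CC(=C)CC` and the methyl member `C=CC(=C)C`. Three join it through a halogen: the fluoro member `C=CC(=C)F`, the bromo member `C=CC(=C)Br` and the chloro member `C=CC(=C)Cl`. Two join it through oxygen: the methoxy member `C=CC(=C)OC` and the acetoxy member `C=CC(=C)OC(C)=O`, whose oxygen carries a carbonyl group where the methoxy oxygen carries a methyl group.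

How high is the barrier for each group, and which other quantity changes with it from member to member? The overall energy of the step is the plainest quantity to ask about. Unless something else is named, an energy here is an electronic energy at ωB97M-V/def2-TZVP on geometries from B3LYP-D3(BJ)/def2-SVP in the gas phase, and a barrier is counted from the separated molecules.

With the trifluoromethyl group on C8, the calculation gives a reaction energy of -50.6 kcal/mol in electronic energy between the separate, relaxed molecules of the two sides at ωB97M-V/def2-TZVP//B3LYP-D3(BJ)/def2-SVP in the gas phase for the trifluoromethyl member. The fluoro group on C8 comes with a reaction energy of -47.3 kcal/mol in electronic energy between the separate, relaxed molecules of the two sides at ωB97M-V/def2-TZVP//B3LYP-D3(BJ)/def2-SVP in the gas phase for the fluoro member. The bromo group brings a reaction energy of -48.4 kcal/mol in electronic energy between the separate, relaxed molecules of the two sides at ωB97M-V/def2-TZVP//B3LYP-D3(BJ)/def2-SVP in the gas phase for the bromo member. For the ethyl group the step has a reaction energy of -47.6 kcal/mol in electronic energy between the separate, relaxed molecules of the two sides at ωB97M-V/def2-TZVP//B3LYP-D3(BJ)/def2-SVP in the gas phase for the ethyl member. The methoxy group comes with a reaction energy of -47.0 kcal/mol in electronic energy between the separate, relaxed molecules of the two sides at ωB97M-V/def2-TZVP//B3LYP-D3(BJ)/def2-SVP in the gas phase for the methoxy member. The methyl group brings a reaction energy of -47.1 kcal/mol in electronic energy between the separate, relaxed molecules of the two sides at ωB97M-V/def2-TZVP//B3LYP-D3(BJ)/def2-SVP in the gas phase for the methyl member. For the chloro group the step has a reaction energy of -48.1 kcal/mol in electronic energy between the separate, relaxed molecules of the two sides at ωB97M-V/def2-TZVP//B3LYP-D3(BJ)/def2-SVP in the gas phase for the chloro member. The acetoxy group on C8 comes with a reaction energy of -53.7 kcal/mol in electronic energy between the separate, relaxed molecules of the two sides at ωB97M-V/def2-TZVP//B3LYP-D3(BJ)/def2-SVP in the gas phase for the acetoxy member.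

Can a straight line carry the barrier against these eight values? Across the series the barrier in electronic energy above the separated molecules at ωB97M-V/def2-TZVP//B3LYP-D3(BJ)/def2-SVP in the gas phase goes up as the reaction energy in electronic energy between the separate, relaxed molecules of the two sides at ωB97M-V/def2-TZVP//B3LYP-D3(BJ)/def2-SVP in the gas phase goes up. In numbers, a line through the 8 members gives the barrier in electronic energy above the separated molecules at ωB97M-V/def2-TZVP//B3LYP-D3(BJ)/def2-SVP in the gas phase a slope of 0.8 kcal/mol per kcal/mol against the reaction energy in electronic energy between the separate, relaxed molecules of the two sides at ωB97M-V/def2-TZVP//B3LYP-D3(BJ)/def2-SVP in the gas phase, with r squared 0.78 and a scatter of 0.9 kcal/mol. How does such a line stand up when one member is held back from it? A line against the reaction energy in electronic energy between the separate, relaxed molecules of the two sides at ωB97M-V/def2-TZVP//B3LYP-D3(BJ)/def2-SVP in the gas phase that was fitted without the acetoxy member puts the barrier in electronic energy above the separated molecules at ωB97M-V/def2-TZVP//B3LYP-D3(BJ)/def2-SVP in the gas phase of that member at 9.9 kcal/mol, which came out 4.2 kcal/mol too low.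

Now the barriers themselves. The lowest barriers in electronic energy above the separated molecules at ωB97M-V/def2-TZVP//B3LYP-D3(BJ)/def2-SVP in the gas phase in the series are about the same: 14.1 kcal/mol for the acetoxy member and 14.4 kcal/mol for the trifluoromethyl member. At the other side of the series, the highest barrier in electronic energy above the separated molecules at ωB97M-V/def2-TZVP//B3LYP-D3(BJ)/def2-SVP in the gas phase in the series is 20.0 kcal/mol, for the methoxy member. Among the halogen members, the barrier in electronic energy above the separated molecules at ωB97M-V/def2-TZVP//B3LYP-D3(BJ)/def2-SVP in the gas phase for the bromo member, 16.4 kcal/mol, is lower than that for the fluoro member, 18.2 kcal/mol. The methyl member can be set beside the remaining halogen member: the barrier in electronic energy above the separated molecules at ωB97M-V/def2-TZVP//B3LYP-D3(BJ)/def2-SVP in the gas phase for the methyl member, 18.4 kcal/mol, is higher than that for the chloro member, 16.8 kcal/mol. For the one group still open, the calculation gives a barrier of 17.8 kcal/mol in electronic energy above the separated molecules at ωB97M-V/def2-TZVP//B3LYP-D3(BJ)/def2-SVP in the gas phase for the ethyl member. The eight values span a range of 5.9 kcal/mol between the lowest and the highest value of the barrier in electronic energy above the separated molecules at ωB97M-V/def2-TZVP//B3LYP-D3(BJ)/def2-SVP in the gas phase in the series.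

Does the reaction energy go along with the barrier here?

Among the eight members, in every pair that differs in both, the lower barrier in electronic energy above the separated molecules at ωB97M-V/def2-TZVP//B3LYP-D3(BJ)/def2-SVP in the gas phase goes with the lower reaction energy between the separate, relaxed molecules of the two sides; in six further pairs the barrier differs though the reaction energy does not.

Now the transition states. Bond orders are Wiberg bond orders in the IAO basis, at B3LYP-D3(BJ)/def2-SVP. The transition state is early in all eight members. What distance separates C2 from C6 in each member? The optimised structures have C2-C6 measuring 2.18 Å at the transition state of the trifluoromethyl member, C2-C6 measuring 2.10 Å at the transition state of the fluoro member and C2-C6 measuring 2.14 Å at the transition state of the bromo member. The next three have C2-C6 measuring 2.12 Å at the transition state of the ethyl member, C2-C6 measuring 2.08 Å at the transition state of the methoxy member and C2-C6 measuring 2.11 Å at the transition state of the methyl member. The two still open have C2-C6 measuring 2.14 Å at the transition state of the chloro member and C2-C6 measuring 2.12 Å at the transition state of the acetoxy member.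

Does the C2-C6 distance at the transition state go along with the barrier?

Among the eight members, in every pair that differs in both, the lower barrier in electronic energy above the separated molecules at ωB97M-V/def2-TZVP//B3LYP-D3(BJ)/def2-SVP in the gas phase goes with the longer C2-C6 distance at the transition state; in ten further pairs the barrier differs though that distance does not.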